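A: Take the reactant end of the path, where every bond stands as drawn. Here is the step: `COC[C:8]#[N+:3][N-:5]/[CH:6]=[C:7](/C)[CH3:9]>>COC/[CH:8]=[N:3]/[N:5]=[CH:6]\[C:7](C)=[CH2:9]`.

B: Walk me through the left side. What is attached to what?

A: C8 carries the methoxymethyl group and is triple-bonded to N3, which bears the positive charge. N5 bears the negative charge, is joined to N3 and carries the vinyl group through C6. C6 is double-bonded to C7, and C7 has two methyl groups, one of them C9 with H9 on it.

B: And the right side?

A: C8 now holds the former H9, and C9 is a methylene end on C7. The drawn charges on N3 and N5 are gone.

B: So which bonds change as drawn?

A: H9-C8 forms and H9-C9 breaks. C9-C7 rises to a double bond, C6-N5 rises to a double bond and C7-C6 drops to a single bond. N3-C8 is triple on the left and double on the right.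

B: What do we call that?

A: The step drawn here, read from left to right, is a [1,6] shift of hydrogen from a methyl group, cis to the dipole on the far carbon of the vinyl group, to the nitrile carbon of an N-vinyl nitrile imine, giving an azine. This shift is one of two rival steps of this nitrile imine, and this calculation does not show it to beat the other, ring closure to a 4H-pyrazole.

B: Then follow H9 from C9 to C8. On what terms do the numbers come?

A: Unless something else is named, barriers are counted from the minimum at the reactant end of the path and given in electronic energy, in the gas phase, at B3LYP-D3(BJ)/def2-SVP. Charges are IAO charges and bond orders are Wiberg bond orders in the IAO basis.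

B: Where does H9 stand between C9 and C8 on the way up?

A: At H9, the point at 49% of the stretch of the path in which the bonds change has an electronic energy at B3LYP-D3(BJ)/def2-SVP in the gas phase of 21.4 kcal/mol above the minimum at the reactant end of the path, with 1.45 Å for H9-C8 (bond order 0.34), 1.27 Å for H9-C9 (0.59).

B: Where does the transition state lie?

A: The transition state is reached at 54% of the stretch of the path in which the bonds change.

B: How far have the two bonds to H9 changed at that point, in bond order?

A: The two forming and breaking bonds have made 49% of their change in bond order at the transition state, on average: by that measure (under 40% early, over 60% late) it is central; where it lies on the way, in per cent of the stretch, is another measure.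

B: How high is the barrier?

A: The calculation gives a 22.1 kcal/mol barrier at B3LYP-D3(BJ)/def2-SVP in the gas phase, in electronic energy, above the minimum at the reactant end of the path. Beside it stands a 23.6 kcal/mol barrier at ωB97M-V/def2-TZVP//B3LYP-D3(BJ)/def2-SVP in the gas phase, in electronic energy, above the minimum at the reactant end of the path.

B: Now the other side of the transition state. Where is H9 between C8 and C9 there?

A: Around H9, the point at 73% of the stretch of the path in which the bonds change has an electronic energy at B3LYP-D3(BJ)/def2-SVP in the gas phase of 15.1 kcal/mol above the minimum at the reactant end of the path, with 1.13 Å for H9-C8 (bond order 0.78), 1.71 Å for H9-C9 (0.14). From the point at 73% of that stretch the energy has 35.9 kcal/mol yet to fall to the minimum at the product end of the path. The step has a reaction energy of -20.8 kcal/mol at B3LYP-D3(BJ)/def2-SVP in the gas phase, in electronic energy, between the minima at the two ends of the path.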